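`Fc1c(F)c(F)c([C:3]([CH:5]=[C:10]=[O:6])=[O:2])c(F)c1F.C[C:8]#[CH:1]>>C[c:8]1[c:10](=[O:6])[cH:5][c:3](-c2c(F)c(F)c(F)c(F)c2F)[o:2][cH:1]1`

`C1CCC([C:3]([CH:5]=[C:10]=[O:6])=[O:2])C1.C[C:8]#[CH:1]>>C[c:8]1[c:10](=[O:6])[cH:5][c:3](C2CCCC2)[o:2][cH:1]1`

The two reactions drawn here belong to one class: read from left to right, each is a [4+2] cycloaddition of an alpha-oxoketene with an alkyne to a 4H-pyran-4-one.

The single change between the two structures is the group on C3: the pentafluorophenyl member carries a pentafluorophenyl group there, the cyclopentyl member a cyclopentyl group. The pentafluorophenyl group is a benzene ring bearing five fluorine atoms; the cyclopentyl group is a saturated ring of five carbons. The rest of the drawing is shared. In each oxoketene, C3 is a carbonyl carbon, doubly bonded to O2 and singly bonded to C5. C5 bears one hydrogen and belongs to a ketene unit in which C10 is doubly bonded to both C5 and O6. The partner in both reactions is propyne: C1 is the alkyne carbon bearing hydrogen, C8 the alkyne carbon bearing the methyl group. Two bonds form, O2-C1 and C10-C8, and no bond breaks outright as drawn. Along the reacting atoms, C3-C5 rises to a double bond, O2-C3 drops to a single bond, C5-C10 drops to a single bond, and C1-C8 drops to a double bond. C3, the atom bearing the changed group, gains no new bonding partner; it stands next to O2, an atom of the new bond O2-C1. Each product contains a six-membered ring with one oxygen atom. That ring runs through O2, C3, C5, C10, C8 and C1, with O6 as the carbonyl oxygen on C10, the methyl group on C8 and the changed group on C3.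

The energies at both levels rest on the geometries optimised at B3LYP-D3(BJ)/def2-SVP; the two barriers have one kind of zero: the separated molecules; the numbers compared are electronic energies in the gas phase; gaps of 1.0 kcal/mol or less are left uncalled. At B3LYP-D3(BJ)/def2-SVP, the pentafluorophenyl member has a barrier of 15.6 kcal/mol and the cyclopentyl member one of 18.1 kcal/mol; between the two lies a gap of 2.5 kcal/mol, the pentafluorophenyl member being the lower. At ωB97M-V/def2-TZVP the calculation gives 23.4 kcal/mol for the pentafluorophenyl member and 25.8 kcal/mol for the cyclopentyl member: the pentafluorophenyl member has the lower one, by 2.4 kcal/mol. The change from B3LYP-D3(BJ)/def2-SVP to ωB97M-V/def2-TZVP moves the pentafluorophenyl member's barrier by +7.8 kcal/mol and the cyclopentyl member's by +7.7 kcal/mol: the gap (the cyclopentyl member's barrier less the pentafluorophenyl member's) goes from +2.5 kcal/mol to +2.4 kcal/mol and so moves by 0.1 kcal/mol. For the 299 pairs counted in this class, which 216 reactions make up, a single barrier moves by a median of 7.6 kcal/mol, the gap of a pair by a median of 0.5 kcal/mol, signs left aside; eight of ten gaps keep within 0.9 kcal/mol; 196 of the pairs have a gap that is called at B3LYP-D3(BJ)/def2-SVP: at ωB97M-V/def2-TZVP the order is kept in 168 of these, turned round in none and too close to call in 28; this pair is one of those counted. Where a further pair of the class comes in, the gap at B3LYP-D3(BJ)/def2-SVP carries over to ωB97M-V/def2-TZVP as it is, within 0.9 kcal/mol in eight cases of ten; against a gap's 0.5 kcal/mol, a barrier's own median move is 7.6 kcal/mol: twice as much or more; these numbers are on the change of level alone, not on how true either level is. This pair's own move of the gap, 0.1 kcal/mol, lies within the 0.9 kcal/mol of eight in ten; the pentafluorophenyl member has the lower barrier at B3LYP-D3(BJ)/def2-SVP and at ωB97M-V/def2-TZVP alike: the order holds.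

How often such an estimate holds was counted on some computed cases of the class; for further cases it may hold less often.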